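The molecule `C[N-:8][N+:1]#[C:6]C(F)(F)F` carries a trifluoromethyl group on C6 and a methyl group on N8, with N1 between them; as drawn, N1 bears the positive formal charge and N8 the negative one. The alkene `C/[CH:9]=[CH:2]/C1OCCO1` carries a methyl group on C9 and a dioxolanyl group on C2, and C9 and C2 share the double bond. Either alkene carbon can meet either end of the chain, and this opens a fork. On path 1, C6-C9 and N8-C2 form and give `C[C@H:9]1[C:6](C(F)(F)F)=[N:1][N:8](C)[C@@H:2]1C1OCCO1`. On path 2, C6-C2 and N8-C9 form and give `C[C@@H:9]1[C@@H:2](C2OCCO2)[C:6](C(F)(F)F)=[N:1][N:8]1C`. Each product holds a five-membered ring, and in each C9-C2 drops to a single bond and C6-N1 drops to a double bond. In the product of path 1 the dioxolanyl group stands on the ring carbon bonded to N8 and the methyl group on the ring carbon bonded to C6; in the product of path 2 the two groups have changed places.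

The forecaster reasoned that the trifluoromethyl group would pull electron density from the chain and make C6 the more electrophilic end. The forecaster thought that the two oxygens of the dioxolanyl group would leave C2 the less nucleophilic alkene carbon, so C9 should pair with C6; that premise is probably mistaken, as the methyl group on C9 and the pull of those oxygens both tend to make C2 the more nucleophilic one. The forecaster judged that the dioxolanyl group would be the larger substituent on the alkene and that C6 would be the larger end of the chain; it argued that the dioxolanyl group would have more room beside N8. The forecaster expected that path 1 would have the lower barrier. The forecaster thought that the substituents were all moderately sized and that the two alkene carbons were not very different electronically; it judged that the gap between the barriers would be clear but not large.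

The setting, unless another is named: electronic energy, ωB97M-V/def2-TZVP//B3LYP-D3(BJ)/def2-SVP, the gas phase, with a barrier measured from the separated molecules. The blind forecast that path 1 would have the lower barrier does not hold: the barrier in electronic energy above the separated molecules at ωB97M-V/def2-TZVP//B3LYP-D3(BJ)/def2-SVP in the gas phase on path 2, 4.0 kcal/mol, is lower than that on path 1, 6.7 kcal/mol. For the size of the gap, the blind forecast of 2.0 kcal/mol for the gap by which path 1 would lie below the other, both barriers taken in electronic energy above the separated molecules at ωB97M-V/def2-TZVP//B3LYP-D3(BJ)/def2-SVP in the gas phase, came out 4.7 kcal/mol too large.

Each path can now be followed to its saddle point. Bond orders are Wiberg bond orders in the IAO basis, at B3LYP-D3(BJ)/def2-SVP. C6-C9 stands at 21% of its change in bond order at the transition state of path 1, and N8-C2 stands at 17% of its change in bond order. On the question of balance between these two bonds, at the transition state of path 1, C6-C9 and N8-C2 are about equally far along. Path 1 also has a synchronicity of 0.89 at the transition state of path 1.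

On path 2 the reacting atoms form a ring of five atoms at the transition state. C6-C2 stands at 22% of its change in bond order at the transition state of path 2, and N8-C9 stands at 20% of its change in bond order. The balance here reads in the same terms: at the transition state of path 2, C6-C2 and N8-C9 are about equally far along. Path 2 also has a synchronicity of 0.95 at the transition state of path 2.

With both saddle points described, the verdict on the two paths can stand. Path 2 is favoured over path 1, of the paths computed, and the barrier in electronic energy above the separated molecules at ωB97M-V/def2-TZVP//B3LYP-D3(BJ)/def2-SVP in the gas phase of path 2 lies 2.7 kcal/mol below that of path 1.

What sets the two transition states apart can be asked one question at a time. How far have the forming bonds come? The mean share of their change in bond order that the two forming bonds have made at the transition state of path 1, 19%, and that at the transition state of path 2, 21%, are about the same. How evenly do they form? The synchronicity at the transition state of path 2, 0.95, is larger than that at the transition state of path 1, 0.89. Where along the path does each transition state lie? The transition state is early in both paths. And what of the two products? The reaction energy in electronic energy between the separate, relaxed molecules of the two sides at ωB97M-V/def2-TZVP//B3LYP-D3(BJ)/def2-SVP in the gas phase on path 1, -77.1 kcal/mol, and that on path 2, -77.3 kcal/mol, are about the same.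

A second pair of barriers closes the comparison. The barrier in electronic energy above the separated molecules at B3LYP-D3(BJ)/def2-SVP in the gas phase on path 2, -1.8 kcal/mol, is lower than that on path 1, 0.0 kcal/mol.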